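What can be read off the drawing alone? The trifluoromethyl member is drawn as `CC[N+:2](=[CH2:8])[O-:5].C[C:6](C)=[CH:3]C(F)(F)F>>CC[N:2]1[CH2:8][C@H:3](C(F)(F)F)[C:6](C)(C)[O:5]1`, and the trifluoroacetyl member as `CC[N+:2](=[CH2:8])[O-:5].C[C:6](C)=[CH:3]C(=O)C(F)(F)F>>CC[N:2]1[CH2:8][C@@H:3](C(=O)C(F)(F)F)[C:6](C)(C)[O:5]1`. In both, the dipole `CC[N+:2](=[CH2:8])[O-:5]` meets an alkene whose C6 carries two methyl groups and whose C3 carries one hydrogen and the group that varies. Two bonds form, C8-C3 and O5-C6, and the product holds a ring of five atoms: N2, C8, C3, C6 and O5. The varied group stands directly on C3, an atom that gains a bond, and next to C6, which gains the other new bond.

The drawing leaves two questions open. Does the exchange of groups alter the barrier, and by how much? And where do the transition states of the two members differ: at the bond to the atom carrying the group, at the bond to its neighbour, or at both?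

The first question needs energies, and these have to be defined: unless something else is named, an energy here is an electronic energy at ωB97M-V/def2-TZVP on geometries from B3LYP-D3(BJ)/def2-SVP in the gas phase and a barrier is counted from the separated molecules. The members are compared by their exo transition states, and the endo ones are left out. Between the two members, going from the trifluoromethyl member to the trifluoroacetyl member lowers the barrier in electronic energy above the separated molecules at ωB97M-V/def2-TZVP//B3LYP-D3(BJ)/def2-SVP in the gas phase by 5.0 kcal/mol, from 10.8 kcal/mol to 5.8 kcal/mol.

What has to be known next is the shape of each transition state, and the terms for its charges and bonds need fixing too: the bond orders are of Wiberg's kind, in the IAO basis and the charges are IAO charges, at B3LYP-D3(BJ)/def2-SVP. How long is C8-C3, the bond to the atom that carries the group? The optimised structures have C8-C3 at 2.23 Å at the transition state of the trifluoromethyl member and C8-C3 at 2.26 Å at the transition state of the trifluoroacetyl member. Then the bond to the neighbouring carbon: O5-C6 at the transition state of the trifluoroacetyl member, 1.91 Å, is shorter than that bond at the transition state of the trifluoromethyl member, 2.10 Å.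

How evenly do the new bonds progress? For one member the calculation can answer: at the transition state of the trifluoromethyl member, C8-C3 and O5-C6 are about equally far along. Where does each saddle point stand on its path? Here, the transition state of the trifluoromethyl member is early, and the transition state of the trifluoroacetyl member is central.

Do the reacting atoms carry different charges? Beginning at the atom with the group, the computed result is that the charge on C3 at the transition state of the trifluoromethyl member, -0.27 e, and that at the transition state of the trifluoroacetyl member, -0.28 e, are about the same. The neighbouring carbon comes next: The charge on C6 at the transition state of the trifluoromethyl member, 0.12 e, is more negative than that at the transition state of the trifluoroacetyl member, 0.17 e. The oxygen that meets it is next in turn: The charge on O5 at the transition state of the trifluoroacetyl member, -0.42 e, is more positive than that at the transition state of the trifluoromethyl member, -0.45 e. Then the methylene carbon of the dipole: The charge on C8 at the transition state of the trifluoromethyl member, -0.18 e, is more negative than that at the transition state of the trifluoroacetyl member, -0.15 e.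

Where does the step end? In the calculation, the reaction energy in electronic energy between the separate, relaxed molecules of the two sides at ωB97M-V/def2-TZVP//B3LYP-D3(BJ)/def2-SVP in the gas phase for the trifluoroacetyl member, -32.6 kcal/mol, is higher than that for the trifluoromethyl member, -37.5 kcal/mol. For the method of the geometries, the calculation adds that the barrier in electronic energy above the separated molecules at B3LYP-D3(BJ)/def2-SVP in the gas phase for the trifluoroacetyl member, 1.6 kcal/mol, is lower than that for the trifluoromethyl member, 4.8 kcal/mol.

Do the barrier and the O5-C6 distance at the transition state go along here?

In this pair the lower barrier in electronic energy above the separated molecules at ωB97M-V/def2-TZVP//B3LYP-D3(BJ)/def2-SVP in the gas phase goes with the shorter O5-C6 distance at the transition state.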